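The groups on the reacting atoms can be read from the drawn reaction, `CC(=O)[N-:7][N+:4](C)=[CH2:3].c1cc([C:6]#[CH:1])ccn1>>CC(=O)[N:7]1[N:4](C)[CH2:3][C:6](c2ccncc2)=[CH:1]1`. As drawn, from left to right, this step is a 1,3-dipolar cycloaddition of an azomethine imine to an alkyne. The first reactant, `[CH2:3]=[N+:4](C)[N-:7]C(C)=O`, has a three-atom unit that runs from N7 through N4 to C3. N7 bears the formal negative charge and carries an acetyl group, joined through its carbonyl carbon. N4 bears the formal positive charge and carries a methyl group, and it is double-bonded to C3, a methylene end with two hydrogens. The second reactant, `[CH:1]#[C:6]c1ccncc1`, is a terminal alkyne. C1 carries one hydrogen, while C6 has no hydrogen and carries a pyridine ring, attached through the ring carbon para to the ring nitrogen. Two bonds form between the reactants. C3-C6 joins the methylene end to the alkyne carbon that bears the pyridine ring, and N7-C1 joins the nitrogen that bears the acetyl group to the alkyne carbon that bears the hydrogen. C3-N4 drops to a single bond. C6-C1 is a triple bond in the alkyne and a double bond in the product. The product, `CC(=O)[N:7]1[CH:1]=[C:6](c2ccncc2)[CH2:3][N:4]1C`, is a five-membered ring of N7, N4, C3, C6 and C1, and it is drawn with no formal charges. A barrier is counted from the separated molecules; the barriers told here are electronic energies, all at B3LYP-D3(BJ)/def2-SVP; a solvent model enters by single points alone, on the geometries optimised in the gas phase. This step's barrier stands at 8.6 kcal/mol in a conductor-like polarizable continuum model of acetonitrile and at 7.7 kcal/mol in the SMD (solvation model based on density) continuum model of acetonitrile, a shift of -0.9 kcal/mol with the change of model. Across the 207 steps counted in this class, the median shift of the barrier is -0.7 kcal/mol; eight of ten lie between -1.3 kcal/mol and -0.3 kcal/mol; this step, itself counted, lies within that span. As for a further step of this class, the barrier in the conductor-like model of acetonitrile less 0.7 kcal/mol serves as the estimate of the one in the SMD model of acetonitrile; the margin on that is 0.6 kcal/mol, the farthest that the span runs from its median; the margin is on the shift alone, not on how true either model is; the margin of this class is larger than half of its median shift (0.6 kcal/mol against 0.7 kcal/mol): in eight of ten counted steps the barrier shifts the same way, by -1.3 kcal/mol at one end and -0.3 kcal/mol at the other. On the present step 8.6 kcal/mol less 0.7 kcal/mol comes out at 7.9 kcal/mol; the calculation in the SMD model of acetonitrile gives 7.7 kcal/mol, a distance of 0.2 kcal/mol, inside the margin; the barrier in the conductor-like model of acetonitrile, left as it is, lies 0.9 kcal/mol from the value computed in the SMD model of acetonitrile.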